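I start with what the forecaster had. It could see the structures and the bonds that change. It could see no number of the calculation. I take the same position and look at the step as drawn: `C/[N:3]=[C:4](C)/[CH:5]=[C:6](/c1ccoc1)[CH3:9]>>C[NH:3]/[C:4](C)=[CH:5]\[C:6](c1ccoc1)=[CH2:9]`

The step drawn here, read from left to right, is a [1,5] sigmatropic shift of hydrogen from a methyl group, cis to the imine carbon and facing the lone pair of nitrogen, to the nitrogen of a 1-azadiene, giving a dienamine.

I read the atoms one by one. H9 belongs to C9, a methyl carbon attached to C6. C6 also carries a furan ring. C5 links C6 to C4. C4 carries a methyl group and is double-bonded to N3. N3 carries a methyl group of its own.

Now the changes. H9-C9 breaks and H9-N3 forms. C4-N3 drops to a single bond. C5-C4 rises to a double bond. C6-C5 drops to a single bond. C9-C6 rises to a double bond. I commit to that reading and move on.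

Next I follow the forecaster's reasoning. The forecaster reasoned that a methyl group must give up a carbon-hydrogen bond, and mistook that group, which is allylic, for an unactivated one. It reasoned that the hydrogen must pass through a bridging arrangement. The forecaster thought the lone pair on nitrogen and the strong bond it forms should trim the barrier against an all-carbon shift. The forecaster guessed one figure for the barrier on that reckoning. The forecaster expected imine and dienamine to lie close in energy. The forecaster concluded that the transition state should be central. The forecaster assumed that a nitrogen-hydrogen bond should be the shorter one at equilibrium. The forecaster expected H9-C9 and H9-N3 to be close in length at the transition state, with H9-C9 slightly the longer.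

I turn to the calculation now, one question at a time. Height comes first. Here the level is M06-2X/def2-TZVP//B3LYP-D3(BJ)/def2-SVP in the gas phase, energies are told in enthalpy and a barrier is measured from the reactant at its lowest located minimum, save where something else is named. The calculation gives a 22.1 kcal/mol barrier in enthalpy above the reactant at its lowest located minimum at M06-2X/def2-TZVP//B3LYP-D3(BJ)/def2-SVP in the gas phase. The blind forecast of 33.0 kcal/mol for the barrier in enthalpy above the reactant at its lowest located minimum at M06-2X/def2-TZVP//B3LYP-D3(BJ)/def2-SVP in the gas phase lies 10.9 kcal/mol over the calculated value.

The far end of the step is my next stop. Reactant and product are separated by a 1.2 kcal/mol reaction energy in enthalpy between the reactant and the product, each at its lowest located minimum at M06-2X/def2-TZVP//B3LYP-D3(BJ)/def2-SVP in the gas phase. In between, the path runs in one stage.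

Now the lengths, one bond at a time. The carbon side starts from H9-C9 at 1.09 Å at the reactant end of the path. Next comes H9-C9 at 1.39 Å at the transition state. The forecast of 1.38 Å for H9-C9 is 0.01 Å shorter than the calculated value and counts as a hit.

I go to the nitrogen side and read it from its finished form. The step ends with H9-N3 at 1.02 Å at the product end of the path. The saddle point has H9-N3 at 1.31 Å at the transition state. The forecast of 1.36 Å for H9-N3 is 0.05 Å longer than the calculated value and counts as a hit.

Lengths alone leave me short of the whole structure, and I want the bonding. Bond orders are Wiberg bond orders in the IAO basis and charges are IAO charges, at B3LYP-D3(BJ)/def2-SVP. The migrating hydrogen carries a bond order of 0.44 for H9-N3 at the transition state and a bond order of 0.45 for H9-C9. The chain has a bond order of 1.29 for C9-C6 and a bond order of 1.31 for C5-C4. Beside them stand a bond order of 1.42 for C6-C5 and a bond order of 1.50 for C4-N3.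

Charges next, each atom paired with itself. H9 starts with a charge of 0.17 e on H9 at the reactant end of the path and reaches a charge of 0.21 e on H9 at the transition state. C9 starts with a charge of -0.41 e on C9 at the reactant end of the path and reaches a charge of -0.47 e on C9 at the transition state. N3 starts with a charge of -0.30 e on N3 at the reactant end of the path and reaches a charge of -0.28 e on N3 at the transition state.

One question remains: how far have the bonds come? H9-N3 has covered 49% of the way to its product bond order. H9-C9 has covered 52% of the way to its product bond order. On average the two forming and breaking bonds stand at 51% of their change in bond order. The blind forecast that the transition state would be central holds: the transition state is central.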